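The bonds to be made and broken can be read from `CC[C:4](=[O:6])/[CH:2]=[C:9](/C)[O:7][C:3](=O)c1ccoc1>>CC/[C:4]([O:6][C:3](=O)c1ccoc1)=[CH:2]/[C:9](C)=[O:7]`: O6-C3 forms and O7-C3 breaks. As drawn, from left to right, this step is a 1,5-shift of an acyl group between the two oxygens of an enol ester of a 1,3-dicarbonyl compound. C3 is the carbonyl carbon of the acyl group that carries the furan ring; it starts on O7 and ends on O6. O6 begins as the ketone oxygen on C4, the carbon with the ethyl group, and O7 begins as the enol oxygen on C9, the carbon with the methyl group. The chain between them has to reorganise as well: C4-C2 rises to a double bond, C9-O7 rises to a double bond, O6-C4 drops to a single bond and C2-C9 drops to a single bond.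

The saddle point of this shift and the minima on both sides were optimised at B3LYP-D3(BJ)/def2-SVP; every other level here is a single point on those geometries. How high is the barrier for carrying C3 across from O7 to O6? How far apart do the two sides lie? And how far do those numbers differ from one level to another? The level is B3LYP-D3(BJ)/def2-SVP in the gas phase and the energies are given in electronic energy, unless something else is named; a barrier is counted from the reactant at its lowest located minimum. Carrying the acyl group across costs a barrier in electronic energy above the reactant at its lowest located minimum at B3LYP-D3(BJ)/def2-SVP in the gas phase that comes to 16.4 kcal/mol. Between the two sides the calculation places a reaction energy of 0.5 kcal/mol in electronic energy between the separate, relaxed molecules of the two sides at B3LYP-D3(BJ)/def2-SVP in the gas phase.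

Keep the functional and take the second basis set: what does the barrier come to? The answer for the saddle point is a barrier in electronic energy above the reactant at its lowest located minimum at B3LYP-D3(BJ)/def2-TZVP//B3LYP-D3(BJ)/def2-SVP in the gas phase that comes to 16.4 kcal/mol. The two sides now stand at a reaction energy of 0.3 kcal/mol in electronic energy between the separate, relaxed molecules of the two sides at B3LYP-D3(BJ)/def2-TZVP//B3LYP-D3(BJ)/def2-SVP in the gas phase. In electronic energy in the gas phase, the change from B3LYP-D3(BJ)/def2-SVP to B3LYP-D3(BJ)/def2-TZVP//B3LYP-D3(BJ)/def2-SVP moves the barrier, counted from the reactant at its lowest located minimum, by 0.0 kcal/mol, which counts as about the same.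

Now a second functional, on the first basis set. For the acyl shift this level yields a barrier in electronic energy above the reactant at its lowest located minimum at PBE0-D3(BJ)/def2-SVP//B3LYP-D3(BJ)/def2-SVP in the gas phase that comes to 16.2 kcal/mol. The two sides come out with a reaction energy of 0.8 kcal/mol in electronic energy between the separate, relaxed molecules of the two sides at PBE0-D3(BJ)/def2-SVP//B3LYP-D3(BJ)/def2-SVP in the gas phase. In electronic energy in the gas phase, the change from B3LYP-D3(BJ)/def2-SVP to PBE0-D3(BJ)/def2-SVP//B3LYP-D3(BJ)/def2-SVP moves the barrier, counted from the reactant at its lowest located minimum, by 0.2 kcal/mol, which counts as about the same.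

What about that second functional on the second basis set? The saddle point then stands at a barrier in electronic energy above the reactant at its lowest located minimum at PBE0-D3(BJ)/def2-TZVP//B3LYP-D3(BJ)/def2-SVP in the gas phase that comes to 15.9 kcal/mol. For the two sides the calculation has a reaction energy of 0.5 kcal/mol in electronic energy between the separate, relaxed molecules of the two sides at PBE0-D3(BJ)/def2-TZVP//B3LYP-D3(BJ)/def2-SVP in the gas phase. In electronic energy in the gas phase, the change from B3LYP-D3(BJ)/def2-SVP to PBE0-D3(BJ)/def2-TZVP//B3LYP-D3(BJ)/def2-SVP moves the barrier, counted from the reactant at its lowest located minimum, by 0.5 kcal/mol, which counts as about the same.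

One level remains, with a functional and a basis set of its own. Here the acyl shift has a barrier in electronic energy above the reactant at its lowest located minimum at M06-2X/6-311+G(d,p)//B3LYP-D3(BJ)/def2-SVP in the gas phase that comes to 20.1 kcal/mol. The two sides show a reaction energy of 0.3 kcal/mol in electronic energy between the separate, relaxed molecules of the two sides at M06-2X/6-311+G(d,p)//B3LYP-D3(BJ)/def2-SVP in the gas phase. In electronic energy in the gas phase, the change from B3LYP-D3(BJ)/def2-SVP to M06-2X/6-311+G(d,p)//B3LYP-D3(BJ)/def2-SVP raises the barrier, counted from the reactant at its lowest located minimum, by 3.7 kcal/mol.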